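As drawn in `C/N=[C:3](/N)[C:2](=[O:4])[CH2:5]C>>[O+:4]#[C-:2].C/N=[C:3](/N)[CH2:5]C`, the reacting atoms sit in a ketone flanked by an amidine carbon and a methylene group: C2 carries O4 by a double bond, with C3 on one side and C5 on the other. The bonds that change in this step: a carbon-carbon bond forms, two carbon-carbon bonds break and a carbon-oxygen double bond becomes a triple bond; the members of its class, steps that start from one molecule, drawn from two public data sets and recomputed here, share this pattern. Membership goes by the changing bonds and by which of them share an atom, not by what else the molecule bears; the largest member has 10 non-hydrogen atoms. The reactant is an acyl amidine. C3 carries an amino group and a double bond to a nitrogen bearing a methyl group, and C5 is a methylene carbon bearing a methyl group. C2 bears no hydrogen: its three neighbours are C3, C5 and O4. C3-C2 breaks and C5-C2 breaks, which leaves C2 bonded to O4 alone, and C2-O4 rises to a triple bond. These two atoms make up the carbon monoxide, drawn with a formal negative charge on C2 and a formal positive charge on O4. C5-C3 forms between two atoms that share no bond in the reactant. At the saddle point C2, C3 and C5 form a three-membered ring, and O4 lies outside it. In the amidine product, C3 now bears an ethyl group, made up of C5 and its methyl group, in place of the acyl carbon. On geometries from B3LYP-D3(BJ)/def2-SVP throughout: electronic energies in the gas phase, with barriers from the minimum at the reactant end of the path. The barrier of this step: 83.3 kcal/mol at M06-2X/def2-TZVP; 84.8 kcal/mol at ωB97M-V/def2-TZVP; the move, +1.5 kcal/mol. That move has a median of +1.3 kcal/mol in its class (37 steps computed alike) and runs from 0.0 kcal/mol to +2.0 kcal/mol in eight of ten: this step lies inside that span. The barrier at ωB97M-V/def2-TZVP of a next step computed alike is estimated by its barrier at M06-2X/def2-TZVP with the class's median added, give or take 1.3 kcal/mol: eight of ten or more of the counted steps lay inside. With nothing added this step's barriers at M06-2X/def2-TZVP and at ωB97M-V/def2-TZVP lie 1.5 kcal/mol apart; adding the median gives 84.6 kcal/mol and leaves 0.2 kcal/mol: within the allowance. This step is itself among the 37 steps counted.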